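How high is the barrier of the step below, and how long are its two changing bonds at the saddle point? The forecaster could see the structures, the bonds that change, the level and the medium; it could see no number of the calculation. The reaction as drawn is `CC(O[C@H]1[C@]([C@@H]2[C@@](CC1)([C@@H](C(=C)CC2)C[C@H]([N:3](C1CC1)CCC[CH2:6][Br:5])C1C(=O)OCC=1)C)(COC(C)=O)C)=O>>[N+:3]1([CH2:6]CCC1)([C@H](C1=CCOC1=O)C[C@H]1[C@]2([C@H](CCC1=C)[C@@](C)([C@H](OC(C)=O)CC2)COC(C)=O)C)C1CC1.[Br-:5]`. The drawing shows a displacement of bromide by an amine of the same chain, which closes a ring. In the reactant N3 is a neutral nitrogen with three carbon neighbours, and the four-carbon chain on it ends at C6, which bears Br5. The product has a five-membered ring that holds a positively charged nitrogen, beside a bromide ion. N3-C6 forms and C6-Br5 breaks.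

The forecaster reasoned that two neutral groups become a cation and an anion. It thought that in the gas phase only the nearby ammonium centre and the departing bromide would stabilise this charge separation. The barrier should be raised by that, and the transition state should be late. The forecaster also reasoned that closing this ring should be entropically cheap because the tether holds the nitrogen near C6. The short tether should keep N3, C6 and the bromine off a straight line, at some cost. The forecaster expected the cyclopropyl group and the neighbouring unsaturated lactone to weaken the nucleophilicity of the nitrogen. The forecaster guessed a barrier from the balance of these effects. It reasoned that C6-Br5 should be stretched well beyond its normal length because bromide would have largely departed. The forecaster expected N3-C6 to be clearly longer than the final bond, though the ring and the late character should keep it fairly short.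

Structures and energies rest on the neural network potential OrbMol v2. Gas-phase free energy (low modes treated after Grimme, 298 K, 1 atm) is meant, measured from the minimum on the reactant side. The step comes out with a barrier of 27.8 kcal/mol. The blind forecast of 26.0 kcal/mol for the barrier came out 1.8 kcal/mol too low. The calculation adds a 7.5 kcal/mol reaction energy between the minima at either end, where the products remain together as an ion pair. One initial conformer underlies the barrier.

Now the two bonds. Bond orders are of Wiberg's kind, by GFN2-xTB. The saddle point carries a bond order of 0.32 for N3-C6 at the saddle point beside a bond order of 0.57 for C6-Br5. By these bond orders, the transition state lies earlier than the late one that the forecaster expected. For the breaking bond, the optimised structures have C6-Br5 of length 1.96 Å at the reactant end and C6-Br5 at 2.47 Å in the transition structure. The forecast of 2.60 Å for C6-Br5 proved 0.13 Å too long. For the forming bond, they have an N3-C6 separation of 1.52 Å at the end of the path and N3-C6 at 2.04 Å in the transition structure. The guess of 2.05 Å for N3-C6 was 0.01 Å too long. The potential stands in for ωB97M-V in def2-TZVPD. The reaction energy is uphill only because nothing solvates the ions in the gas phase: in a polar solvent such a ring closure runs downhill, to the ammonium salt.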